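`COC(=O)C[C:1]#[N+:9][S-:6].C[Se][CH:5]=[CH2:7]>>COC(=O)C[C:1]1=[N:9][S:6][CH2:7][C@H:5]1[Se]C`

`COC(=O)C[C:1]#[N+:9][S-:6].CS[CH:5]=[CH2:7]>>COC(=O)C[C:1]1=[N:9][S:6][CH2:7][C@@H:5]1SC`

Read from left to right, both reactions drawn here are of one class: each is a 1,3-dipolar cycloaddition of a nitrile sulfide to an alkene.

One swap between the two: the methylseleno member has a methylseleno group on C5 of the alkene, and the methylthio member has a methylthio group on that same carbon. The nitrile sulfide is the same molecule in both. Its core is C1 triple-bonded to N9 and N9 bonded to S6, with a formal plus on N9 and a formal minus on S6. C1 also carries a methylene that leads to a methyl ester. The partner in each member is an alkene: C5 doubly bonded to C7, with C7 a methylene end and C5 bearing one hydrogen and the group. The selenium or sulfur of that group is bonded to C5 and to a methyl. The bond changes are the same in both members. Two bonds form, C1-C5 and S6-C7. No bond breaks outright. C5-C7 drops to a single bond. C1-N9, triple in the drawn dipole, is a double bond in the product. The group sits directly on a reacting atom: C5 is the carbon that takes the new bond to C1. Each product is a five-membered ring of C1, N9, S6, C7 and C5, with the formal charges gone, the group on C5 and the ester side chain on C1.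

Two barriers that lie 1.0 kcal/mol or less apart count as too close to call; the two barriers have the same kind of zero: the separated molecules; the level B3LYP-D3(BJ)/def2-SVP and the gas phase apply to every barrier here; both kinds of energy rest on the geometries computed at B3LYP-D3(BJ)/def2-SVP, and the harmonic frequencies are computed there too; a free energy here means 298.15 K and an ideal gas at 1 atm for every molecule; at the saddle point the two molecules move as one: of two molecules' translation and rotation only one molecule's is left, and the free energy counts that loss where the electronic energy does not.

In electronic energy the barrier is 2.0 kcal/mol for the methylseleno member and 3.4 kcal/mol for the methylthio member: the two lie 1.4 kcal/mol apart, and the methylseleno member has the lower barrier.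

In free energy one finds a barrier of 16.6 kcal/mol for the methylseleno member and of 17.4 kcal/mol for the methylthio member, a gap of 0.8 kcal/mol: too close to call.

Going from electronic energy to free energy, the barrier of the methylseleno member moves by +14.6 kcal/mol, that of the methylthio member by +14.0 kcal/mol: the gap (the methylthio member's barrier less the methylseleno member's) goes from +1.4 kcal/mol to +0.8 kcal/mol and so moves by 0.6 kcal/mol.

For the 529 pairs counted in this class, which 374 reactions make up, barriers move by 13.0 kcal/mol in the median, gaps by 0.4 kcal/mol, each taken without its sign; in eight of ten pairs the gap moves by 1.0 kcal/mol at most; where the gap is called in electronic energy, in 285 pairs, the order holds in free energy in 230, turns in 1 and is too close to call in 54; this pair is among those counted.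

When a further pair of the class is taken up, the estimate of the gap in free energy is the gap in electronic energy, to within 1.0 kcal/mol in eight cases of ten; a barrier by itself moves by 13.0 kcal/mol in the median, at least twice as far as a gap (0.4 kcal/mol); how true the harmonic treatment is lies outside these numbers.

This pair's own move of the gap, 0.6 kcal/mol, lies within the 1.0 kcal/mol that covers eight cases of ten; the methylseleno member has the lower barrier in electronic energy; in free energy the two are too close to call.

How often such an estimate holds was counted on some computed cases of the class; for further cases it may hold less often.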